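`[H]/N=[C:7](/C)[C:5](C)(N)[N:3]=[C:1]=N`

A ring of four atoms at the saddle point, C1, N3, C5 and C7, is where the bonds of this step change. The reaction as drawn is `[H]/N=[C:7](/C)[C:5](C)(N)[N:3]=[C:1]=N>>[H]/N=[C:1](\[N:3]=[C:5](/C)N)[C:7](/C)=N\[H]`. The bonds that change in this step: a carbon-carbon bond forms, a carbon-carbon bond breaks, a carbon-nitrogen single bond becomes a double bond and a carbon-nitrogen double bond becomes a single bond; the members of its class, steps that start from one molecule, drawn from two public data sets and recomputed here, share this pattern. In the steps of one class the same bonds change and the same ones share an atom; the members have at most 10 non-hydrogen atoms.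

The reactant, `[H]/N=[C:7](/C)[C:5](C)(N)[N:3]=[C:1]=N`, is an open chain of five carbons and four nitrogens, neutral as drawn, with no formal charge on any atom. C5 is a saturated carbon whose four neighbours are a methyl group, an amino group, N3 and C7. C7 is an imine carbon: it bears a methyl group and a double bond to a nitrogen carrying one hydrogen, and its third neighbour is C5. N3 is the inner nitrogen of a carbodiimide unit, double-bonded to C1, and C1 is double-bonded in turn to a terminal nitrogen carrying one hydrogen. C5 and C1 are the two carbon neighbours of N3. In the step, C5-C7 breaks and C1-C7 forms, C5-N3 rises to a double bond and C1-N3 drops to a single bond. In the product, `[H]/N=[C:1](\[N:3]=[C:5](/C)N)[C:7](/C)=N\[H]`, the new C1-C7 bond joins two imine carbons, and C1 bears N3 beside its double bond to nitrogen. C5 now bears a methyl group, the amino group and the double bond to N3, an amidine unit.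

Both barriers count from the minimum at the reactant end of the path, at B3LYP-D3(BJ)/def2-SVP, with geometries and harmonic frequencies of that level, as an ideal gas at 298.15 K and 1 atm; in this class one molecule passes through the saddle point. Three terms lead from the electronic barrier to the free energy of activation: zero-point energy, thermal enthalpy, and minus the temperature times the entropy, each as a change. The electronic barrier of this step, 63.4 kcal/mol, becomes 61.4 kcal/mol in free energy: the correction amounts to -2.0 kcal/mol. Counted over 139 of the class's steps, the correction has a median of -2.2 kcal/mol; the middle four fifths reach from -4.0 kcal/mol to -0.6 kcal/mol; the step told here lies inside that range. Taking 2.2 kcal/mol off the electronic barrier of each of these steps gave the one in free energy to within 1.8 kcal/mol in at least four cases in five: the margin to keep. 63.4 kcal/mol less 2.2 kcal/mol leaves 61.2 kcal/mol; computed: 61.4 kcal/mol; the gap, 0.2 kcal/mol, lies inside the margin.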